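What happens when this oxazole alcohol meets acetaldehyde, and how does the change run along the path?

Good question. Let us start with the drawing: `c1coc([CH2:9][OH:5])n1.C[CH:4]=[O:6]>>c1coc([CH:9]=[O:5])n1.C[CH2:4][OH:6]`. On the left, C9 is the carbon next to the ring: it carries O5, H9 and the ring carbon that sits between the ring oxygen and the ring nitrogen. O5 carries H5, the hydroxyl hydrogen. In the other molecule, C4 bears a methyl group and a double bond to O6. On the right, C9 and O5 share a double bond, while C4 holds the former H9 and O6 holds the former H5. Comparing the two sides, H9-C9 and O5-H5 break, and H9-C4 and H5-O6 form; C9-O5 rises to a double bond, and C4-O6 drops to a single bond.

The step drawn here, read from left to right, is an uncatalysed transfer of two hydrogens from an alcohol to a carbonyl group.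

Here is what could be expected from the structures alone, with no number in hand. The forecaster reasoned that without a catalyst H9 would have to cross between two carbons, and it guessed a figure for the barrier on those grounds. It expected H5 to move ahead of H9, because losing H5 would build alkoxide character on O5 and push H9 off C9. The forecaster expected a central transition state, since the overall energy change should be small. The path should run in a single stage with one saddle, with the two hydrogen motions overlapping.

Now let us see what the calculation has to say. Two conventions come first. Bond orders are Wiberg bond orders in the IAO basis and charges are IAO charges. Unless something else is named, an energy here is an electronic energy at B3LYP-D3(BJ)/def2-SVP in the gas phase, and a barrier is counted from the complex of the two partners.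

Where does the transition state lie? The transition state lies at 44% of the stretch of the path in which the bonds change. Put your finger on H9 and H5 at that saddle point, each between its old partner and its new one: 44% into the stretch of the path in which the bonds change, the electronic energy at B3LYP-D3(BJ)/def2-SVP in the gas phase stands at 33.7 kcal/mol above the complex of the two partners; H9-C4 is 1.35 Å long (bond order 0.45), H5-O6 is 1.19 Å long (0.43), H9-C9 is 1.35 Å long (0.46), O5-H5 is 1.19 Å long (0.44).

What does it cost to reach that point? The calculation offers a barrier in electronic energy above the complex of the two partners at ωB97M-V/def2-TZVP//B3LYP-D3(BJ)/def2-SVP in the gas phase that comes to 39.3 kcal/mol. Beside it stands a barrier in electronic energy above the complex of the two partners at B3LYP-D3(BJ)/def2-SVP in the gas phase that comes to 33.7 kcal/mol. The blind forecast of 33.0 kcal/mol for the barrier in electronic energy above the complex of the two partners at B3LYP-D3(BJ)/def2-SVP in the gas phase was 0.7 kcal/mol too low, which counts as a hit.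

On its place along the way, the blind forecast that the transition state would be central holds: judged by how far the bond changes have come at the transition state, 48% on average (under 40% early, over 60% late), the transition state is central; the per cent of the stretch says where it lies on the way, which is another measure.

Do the bonds change together or one after the other? Along the path H9-C9 and O5-H5 change together. Turning to the sequence, the blind forecast that O5-H5 would change before H9-C4 along the path stays open: the calculation does not settle it. The forecast that the path would run in one stage holds: the path has a single stage.

Then look again at H9-C9 and O5-H5, the two bonds that break: 75% into the stretch of the path in which the bonds change, the electronic energy at B3LYP-D3(BJ)/def2-SVP in the gas phase stands at 19.1 kcal/mol above the complex of the two partners; H9-C4 is 1.12 Å long (bond order 0.84), H5-O6 is 0.98 Å long (0.73), H9-C9 is 1.75 Å long (0.09), O5-H5 is 1.53 Å long (0.14). The point at 75% of that stretch is not the path's end: its energy stands 14.9 kcal/mol above the minimum at the product end of the path. Last comes a 4.2 kcal/mol reaction energy in electronic energy between the minima at the two ends of the path at B3LYP-D3(BJ)/def2-SVP in the gas phase.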